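`C[N-:9][N+:4]#[C:8]C(F)(F)F.CC(=O)N(C)[C:7](C)=[CH2:1]`

Let us start at the board with what has to be made and what has to give way. Two bonds have to be made, C8-C1 and N9-C7, while C1-C7 drops to a single bond and N4-C8 drops from a triple to a double bond. The reaction as drawn is `C[N-:9][N+:4]#[C:8]C(F)(F)F.CC(=O)N(C)[C:7](C)=[CH2:1]>>CC(=O)N(C)[C@@:7]1(C)[N:9](C)[N:4]=[C:8](C(F)(F)F)[CH2:1]1`.

The step drawn here, read from left to right, is a 1,3-dipolar cycloaddition of a nitrile imine to an alkene.

We read the two partners atom by atom. The nitrile imine `C[N-:9][N+:4]#[C:8]C(F)(F)F` has a chain of three atoms, C8, N4 and N9. We draw a formal minus on N9 and a formal plus on N4. N9 carries a methyl group, and C8 carries the trifluoromethyl group. So C8 and N9 are the two ends of the chain.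

The alkene `CC(=O)N(C)[C:7](C)=[CH2:1]` has two ends of its own. C1 is the methylene end. C7 carries a methyl group and the amide nitrogen, which in turn bears a methyl group and an acetyl group.

Now the other side of the arrow. The product `CC(=O)N(C)[C@@:7]1(C)[N:9](C)[N:4]=[C:8](C(F)(F)F)[CH2:1]1` has no formal charges left in it, and it contains a five-membered ring. Going round that ring we meet C7, N9, N4, C8 and C1. C7 ends up with four different neighbours: its methyl group, the amide nitrogen, N9 and C1.

That is all the drawing tells us, and the open questions concern the route between the two sides. We now walk the path from the reactant end, and unless the sentence names something else, read every energy as electronic energy at B3LYP-D3(BJ)/def2-SVP in the gas phase and every barrier as measured from the complex of the two partners. By bond order is meant the Wiberg bond order in the IAO basis, by charge the IAO charge.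

Where on the way does the transition state lie? The transition state comes at 20% of the stretch of the path in which the bonds change. We keep our eyes on C8 and C1, and on N9 and C7: at 20% of the stretch of the path in which the bonds change, the electronic energy at B3LYP-D3(BJ)/def2-SVP in the gas phase is 10.5 kcal/mol above the complex of the two partners, with C8-C1 at 2.27 Å (bond order 0.26), N9-C7 at 2.70 Å (0.11).

How high is the climb? The computed climb comes to a barrier of 10.5 kcal/mol above the complex of the two partners, in electronic energy at B3LYP-D3(BJ)/def2-SVP in the gas phase. Beside it stands a barrier of 12.5 kcal/mol above the complex of the two partners, in electronic energy at ωB97M-V/def2-TZVP//B3LYP-D3(BJ)/def2-SVP in the gas phase.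

How much of their change have the forming bonds made at the transition state? The two forming bonds have made 18% of their change in bond order at the transition state, on average: by that measure (under 40% early, over 60% late) it is early; where it lies on the way, in per cent of the stretch, is another measure.

The path runs in one stage.

Do C8-C1 and N9-C7 change together, or one after the other? Along the path C8-C1 changes before N9-C7. C8-C1 has made half of its change by 32% of the stretch of the path in which the bonds change, and N9-C7 has made half of its change by 65% of that stretch.

Now we return to the same four atoms, C8 and C1, N9 and C7: at 76% of the stretch of the path in which the bonds change, the electronic energy at B3LYP-D3(BJ)/def2-SVP in the gas phase is 21.5 kcal/mol below the complex of the two partners, with C8-C1 at 1.53 Å (bond order 0.96), N9-C7 at 2.01 Å (0.60).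

The point at 76% of that stretch is not the path's end: its energy stands 34.8 kcal/mol above the minimum at the product end of the path. The calculation gives a reaction energy of -56.3 kcal/mol between the minima at the two ends of the path, in electronic energy at B3LYP-D3(BJ)/def2-SVP in the gas phase.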